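In `CO[c:5]1nc[cH:2][n:7][n:3]1.Brc1ccc(C[C:4]#[CH:1])cc1>>CO[c:5]1nc[cH:2][cH:1][c:4]1Cc1ccc(Br)cc1.[N:7]#[N:3]`, a methoxy group sits on C5 of the six-membered ring, with N3 and a second ring nitrogen as its neighbours, and C2 carries a hydrogen next to N7. On the alkyne, C4 bears a methylene group linked to a bromophenyl ring, and C1 carries a hydrogen.

Which bonds have to change? C5-C4 and C2-C1 form, and C5-N3 and N7-C2 break. N3 and N7 stay joined to each other and leave as `N#N`. The ring of the product, `COc1ncccc1Cc1ccc(Br)cc1`, is six-membered again and holds one nitrogen, with the methoxy group and the benzyl group on neighbouring carbons.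

What sort of step is this? The saddle point and the minima on both sides were optimised at B3LYP-D3(BJ)/def2-SVP in gas phase. The step drawn here, read from left to right, is a Diels-Alder reaction of a triazine or pyridazine with an alkyne in which dinitrogen leaves in the same kinetic step. From the saddle point the path followed at this level leads down to the aromatic ring and dinitrogen and passes the bicyclic adduct's geometry without stopping at a minimum.

Three questions stay open. How high is the barrier? How much energy separates the two sides? And how far do these two numbers differ from level to level on those structures? Each of the other levels is a single point on them.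

Start with the level of the geometry. As for the energies, what follows is electronic energy at B3LYP-D3(BJ)/def2-SVP in the gas phase, with each barrier counted from the separated molecules, wherever nothing else is named. The climb to the saddle point comes out as a 19.7 kcal/mol barrier above the separated molecules, in electronic energy at B3LYP-D3(BJ)/def2-SVP in the gas phase. For the whole step, the calculation finds a reaction energy of -99.7 kcal/mol between the separate, relaxed molecules of the two sides, in electronic energy at B3LYP-D3(BJ)/def2-SVP in the gas phase.

Which numbers come from B3LYP-D3(BJ)/6-31G(d)? On those geometries the calculation gives an 18.4 kcal/mol barrier above the separated molecules, in electronic energy at B3LYP-D3(BJ)/6-31G(d)//B3LYP-D3(BJ)/def2-SVP in the gas phase. The two sides stand apart by a reaction energy of -99.8 kcal/mol between the separate, relaxed molecules of the two sides, in electronic energy at B3LYP-D3(BJ)/6-31G(d)//B3LYP-D3(BJ)/def2-SVP in the gas phase. In electronic energy in the gas phase, the change from B3LYP-D3(BJ)/def2-SVP to B3LYP-D3(BJ)/6-31G(d)//B3LYP-D3(BJ)/def2-SVP lowers the barrier, counted from the separated molecules, by 1.3 kcal/mol.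

With that basis set kept, what does M06-2X/6-31G(d) give? Here the climb is a 20.5 kcal/mol barrier above the separated molecules, in electronic energy at M06-2X/6-31G(d)//B3LYP-D3(BJ)/def2-SVP in the gas phase. The whole step comes to a reaction energy of -101.1 kcal/mol between the separate, relaxed molecules of the two sides, in electronic energy at M06-2X/6-31G(d)//B3LYP-D3(BJ)/def2-SVP in the gas phase. In electronic energy in the gas phase, the change from B3LYP-D3(BJ)/def2-SVP to M06-2X/6-31G(d)//B3LYP-D3(BJ)/def2-SVP moves the barrier, counted from the separated molecules, by 0.8 kcal/mol: the two values count as about the same.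

Now PBE0-D3(BJ)/def2-SVP, on the basis set of the geometry. On the same geometries the calculation yields a 16.7 kcal/mol barrier above the separated molecules, in electronic energy at PBE0-D3(BJ)/def2-SVP//B3LYP-D3(BJ)/def2-SVP in the gas phase. Between the two sides stands a reaction energy of -100.9 kcal/mol between the separate, relaxed molecules of the two sides, in electronic energy at PBE0-D3(BJ)/def2-SVP//B3LYP-D3(BJ)/def2-SVP in the gas phase. In electronic energy in the gas phase, the change from B3LYP-D3(BJ)/def2-SVP to PBE0-D3(BJ)/def2-SVP//B3LYP-D3(BJ)/def2-SVP lowers the barrier, counted from the separated molecules, by 3.0 kcal/mol.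

And what of PBE0-D3(BJ)/def2-TZVP, with a triple-zeta basis set? The saddle point now comes out with a 20.2 kcal/mol barrier above the separated molecules, in electronic energy at PBE0-D3(BJ)/def2-TZVP//B3LYP-D3(BJ)/def2-SVP in the gas phase. The step as a whole has a reaction energy of -98.5 kcal/mol between the separate, relaxed molecules of the two sides, in electronic energy at PBE0-D3(BJ)/def2-TZVP//B3LYP-D3(BJ)/def2-SVP in the gas phase. In electronic energy in the gas phase, the change from B3LYP-D3(BJ)/def2-SVP to PBE0-D3(BJ)/def2-TZVP//B3LYP-D3(BJ)/def2-SVP moves the barrier, counted from the separated molecules, by 0.5 kcal/mol: the two values count as about the same.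

One level remains on that basis set, ωB97M-V/def2-TZVP. On those geometries again, the climb is a 24.3 kcal/mol barrier above the separated molecules, in electronic energy at ωB97M-V/def2-TZVP//B3LYP-D3(BJ)/def2-SVP in the gas phase. For the two sides there stands a reaction energy of -100.9 kcal/mol between the separate, relaxed molecules of the two sides, in electronic energy at ωB97M-V/def2-TZVP//B3LYP-D3(BJ)/def2-SVP in the gas phase. In electronic energy in the gas phase, the change from B3LYP-D3(BJ)/def2-SVP to ωB97M-V/def2-TZVP//B3LYP-D3(BJ)/def2-SVP raises the barrier, counted from the separated molecules, by 4.6 kcal/mol.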